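A: The forecaster saw the structures, the bonds that change and what was asked. OrbMol v2, a neural network potential, gave the structures and energies.

B: What could it not see?

A: Any length or energy from the calculation. It had no number at all.

B: Which structures, then?

A: The reaction as drawn is `Fc1ccc(/[N:7]=[CH:2]/c2cc3ccsc3s2)cc1.O=[C:6]([C@@H]1CCC[N:10]1[C:11]1=[CH:4]CCCC1)[OH:8]>>O=[C:6]([C@@H]1CCC/[N+:10]1=[C:11]1\CCCC[C@@H:4]1[C@H:2](c1cc2ccsc2s1)[NH:7]c1ccc(F)cc1)[O-:8]`.

A: The drawing shows an addition of a proline enamine to an imine.

B: What changes in the drawing?

A: C2-C4 forms, N7-H8 forms and H8-O8 breaks. In the reactant H8 sits on O8 of the carboxylic acid. In the product N10 carries a formal positive charge and O8 a formal negative one.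

B: What did the forecaster make of the proton?

A: The forecaster reasoned that an imine nitrogen should be considerably more basic than a carbonyl oxygen. The forecaster argued that attack without the acid would create a very poor anion on nitrogen. It expected H8 to sit close to N7 at the transition state, on a bond only slightly stretched.

B: And the new carbon-carbon bond?

A: It expected C2-C4 to be long but well advanced. It reasoned that separated charge should find no stabilisation around the molecules, so the transition state should need substantial covalent progress.

B: What about the height of the barrier?

A: The forecaster pictured a strong attraction between acid and imine, with the two ring systems adding to it. It thought that this gain should offset the climb to the saddle point and leave a positive remainder.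

B: Now the calculation. What is its setting?

A: The zero is the separated molecules, the scale gas-phase electronic energy, save where noted.

B: How high is the saddle point?

A: The reactants face a 2.4 kcal/mol barrier. Only one starting conformer was followed. The blind forecast of 2.0 kcal/mol for the barrier turned out 0.4 kcal/mol too low, which counts as a hit. One correction fitted to DFT is in the numbers, the saddle point lowered by three tenths of a kcal/mol.

B: And the balance between the two sides?

A: The step carries a reaction energy of -13.8 kcal/mol between the separate, relaxed molecules of the two sides.

B: Now the proton. Where does H8 stand relative to O8?

A: The reactant has an H8-O8 distance of 0.98 Å at the reactant end of the path, and the saddle point has an H8-O8 distance of 1.70 Å at the transition state.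

B: And relative to N7?

A: The product has an N7-H8 distance of 1.02 Å at the product end of the path, and the optimised saddle point shows an N7-H8 distance of 1.04 Å at the transition state. The forecast of 1.15 Å for N7-H8 turned out 0.11 Å too long.

B: Do the bonds themselves say the same as the distances?

A: GFN2-xTB supplied the Wiberg bond orders. For the proton, the transition state has N7-H8 with a bond order of 0.82 at the transition state and H8-O8 with a bond order of 0.08.

B: What of the bonds around them? The drawing has C11-C4 double in the reactant and N10-C11 double in the product, and N7-C2 goes from double to single.

A: The enamine part of the saddle point shows C11-C4 with a bond order of 1.41 at the transition state and N10-C11 with a bond order of 1.34. The imine part has N7-C2 with a bond order of 1.35, and the acid part has O8-C6 with a bond order of 1.43.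

B: That leaves the new carbon-carbon bond.

A: The computed transition state has C2-C4 with a bond order of 0.29. The product shows a C2-C4 distance of 1.59 Å at the product end of the path, and the saddle point shows a C2-C4 distance of 2.28 Å at the transition state. The forecast of 2.05 Å for C2-C4 turned out 0.23 Å too short. The potential mimics ωB97M-V/def2-TZVPD.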